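In the reactant `OC[C@@H:9]1[O:7][CH2:6][CH2:8]1` the reacting atoms are the members of a four-membered cyclic ether. C9 carries the hydroxymethyl group and is bonded to the ring oxygen O7 and to the methylene carbon C8. On the other side O7 is bonded to C6, a second methylene carbon, and C6 is joined to C8. The hydroxyl group sits one carbon away from C9 and takes no part in the bond changes as drawn.

The products are `[CH2:6]=[CH2:8]` and `[O:7]=[CH:9]CO`, so the course of the step can be read directly from the drawings. C9-C8 breaks and C6-O7 breaks. C8-C6 rises to a double bond and becomes the alkene, while C9-O7 rises to a double bond and becomes the aldehyde group, which keeps the hydroxymethyl substituent. The overall change is `OC[C@@H:9]1[O:7][CH2:6][CH2:8]1>>[CH2:6]=[CH2:8].OC[CH:9]=[O:7]`. At the saddle point the reacting atoms form a ring of four atoms.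

The saddle point and the minima on both sides of it were optimised at B3LYP-D3(BJ)/def2-SVP in the gas phase; every other level enters as a single point on those structures. Two questions are then open. How high is the barrier for splitting the ring into its two fragments? And by how much does the number differ from one level to the next for this one saddle point?

A convention is needed before any energy is quoted: barriers are counted from the minimum at the reactant end of the path; unless something else is named they are given in electronic energy, in the gas phase, at B3LYP-D3(BJ)/def2-SVP. On that footing, with the saddle point and the minima on both sides kept as optimised at B3LYP-D3(BJ)/def2-SVP, the barrier in electronic energy above the minimum at the reactant end of the path in the gas phase comes to 63.7 kcal/mol at B3LYP-D3(BJ)/def2-SVP, 64.0 kcal/mol at B3LYP/def2-SVP, 66.0 kcal/mol at M06-2X/def2-TZVP and 64.6 kcal/mol at ωB97M-V/def2-TZVP.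

The reaction energies form a separate matter. The optimisation level yields a 4.7 kcal/mol reaction energy in electronic energy between the minima at the two ends of the path at B3LYP-D3(BJ)/def2-SVP in the gas phase. With the dispersion term left out the calculation finds a 3.6 kcal/mol reaction energy in electronic energy between the minima at the two ends of the path at B3LYP/def2-SVP//B3LYP-D3(BJ)/def2-SVP in the gas phase. The next level in the series returns a 7.9 kcal/mol reaction energy in electronic energy between the minima at the two ends of the path at M06-2X/def2-TZVP//B3LYP-D3(BJ)/def2-SVP in the gas phase. The remaining one has a 7.3 kcal/mol reaction energy in electronic energy between the minima at the two ends of the path at ωB97M-V/def2-TZVP//B3LYP-D3(BJ)/def2-SVP in the gas phase.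

What remains is the size of each shift in the barrier against the level of the geometries, taken in the same order of levels. For the dispersion term, at B3LYP-D3(BJ)/def2-SVP, in electronic energy, the D3(BJ) dispersion term moves the barrier, counted from the minimum at the reactant end of the path, by 0.3 kcal/mol, which counts as about the same. As for the next level, set against B3LYP-D3(BJ)/def2-SVP, M06-2X/def2-TZVP//B3LYP-D3(BJ)/def2-SVP raises the barrier, counted from the minimum at the reactant end of the path, by 2.3 kcal/mol, both in electronic energy in the gas phase. Finally, set against B3LYP-D3(BJ)/def2-SVP, ωB97M-V/def2-TZVP//B3LYP-D3(BJ)/def2-SVP moves the barrier, counted from the minimum at the reactant end of the path, by 0.9 kcal/mol, which counts as about the same, both in electronic energy in the gas phase.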